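The question is what changes, atom by atom, in the step `O=[N+]([O-])c1ccc[c:1]([S@+:8]([CH2-:9])[CH2:4][CH3:5])c1>>O=[N+]([O-])c1ccc[c:1]([S:8][CH3:9])c1.[CH2:4]=[CH2:5]`, and what stands on each side of it.

H5-C9 has to form, while H5-C5 and C4-S8 have to break. As drawn, from left to right, this step is an alpha',beta elimination of a free sulfonium ylide over five centres, the ylide carbon taking the beta hydrogen, giving an alkene and a sulfide. The reactant `[CH2-:9][S@+:8]([CH2:4][CH3:5])[c:1]1cccc([N+](=O)[O-])c1` is neutral overall and carries a formal plus charge on S8 and a formal minus charge on C9. S8 is a stereocentre as drawn and bears three carbons: the ring carbon C1, the methylene carbon C9 and C4 of an ethyl group. In that ethyl group, C4 is the methylene end, joined to S8, and C5 is the methyl end, with H5 as one of its three hydrogens. The ring is a benzene ring with a nitro group meta to C1.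

The product side holds two separate neutral molecules. The sulfide `[CH3:9][S:8][c:1]1cccc([N+](=O)[O-])c1` is a methyl aryl sulfide, in which S8 bears two carbons, C1 and C9, and has no formal charge. C9 is now a methyl carbon with three hydrogens, one of them the former H5, which passes from C5. The alkene `[CH2:4]=[CH2:5]` is ethene, built from C4 and C5, each with two hydrogens. C5-C4 rises to a double bond. The stereocentre at S8 is gone on this side.

The geometries come from B3LYP-D3(BJ)/def2-SVP and stay the same at both levels; the comparison is of electronic energies in the gas phase; a reaction energy is the difference between the separate, relaxed molecules of the two sides. This step's reaction energy reads -30.5 kcal/mol at B3LYP-D3(BJ)/def2-SVP and -27.4 kcal/mol at ωB97M-V/def2-TZVP: the reaction energy shifts by +3.1 kcal/mol. For this class (62 counted steps), the median shift is +2.9 kcal/mol and eight of ten fall between +0.6 kcal/mol and +4.4 kcal/mol; not among those counted, this step lies inside that span. As to a further step of the class, the estimate of the reaction energy at ωB97M-V/def2-TZVP is the value at B3LYP-D3(BJ)/def2-SVP plus 2.9 kcal/mol; 2.3 kcal/mol is the margin (how far that span reaches from its median); that margin is on the change of level alone; the margin, 2.3 kcal/mol, is more than half of the median's 2.9 kcal/mol: the rule tells which way the reaction energy shifts rather than by how much. This step by the rule: -30.5 kcal/mol plus 2.9 kcal/mol comes to -27.6 kcal/mol, where ωB97M-V/def2-TZVP gives -27.4 kcal/mol; the two values lie 0.2 kcal/mol apart, inside the margin; if the 2.9 kcal/mol is left out, the gap comes to 3.1 kcal/mol.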